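Which bonds have to be made and broken in `CC[C:9](CC=O)([CH2:8]C)[Se@@:7](C)=[O:2]>>CC/[C:9](CC=O)=[CH:8]/C.C[Se:7][OH:2]`?

One bond forms, H8-O2, and two break, H8-C8 and C9-Se7. The step drawn here, read from left to right, is a selenoxide syn elimination. The left side is a single molecule, `CC[C:9]([CH2:8]C)(CC=O)[Se@@:7](C)=[O:2]`. Its selenium atom, Se7, carries a methyl group and O2, which is drawn with a double bond to selenium. Se7 is also bonded to C9, which bears three carbon groups: an ethyl group, a methylene group bearing the aldehyde group, and C8. C8 carries a methyl group, H8 and one further hydrogen. H8 passes from C8 to O2, and C8-C9 rises to a double bond. The right side holds two molecules. One is `C/[CH:8]=[C:9](/CC)CC=O`, an aldehyde with that new double bond, and the drawing places the methyl group on C8 and the ethyl group on C9 on opposite sides of it. The other is `C[Se:7][OH:2]`, in which selenium is singly bonded to its methyl group and to O2, and O2 carries the former H8 as part of a hydroxyl group.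

A reaction energy is the difference between the separate, relaxed molecules of the two sides; electronic energies in the gas phase are used throughout; one set of geometries, optimised at B3LYP-D3(BJ)/def2-SVP, serves both levels. At M06-2X/def2-TZVP this step's reaction energy is -2.7 kcal/mol; at ωB97M-V/def2-TZVP it is -1.4 kcal/mol; the shift is +1.3 kcal/mol. Within the class, over 151 counted steps, the same change of level shifts the reaction energy by +1.0 kcal/mol in the median, by +0.6 kcal/mol to +1.5 kcal/mol in eight of ten; this step is not among those counted; it lies inside that span. For a further step in this class, add 1.0 kcal/mol to the value at M06-2X/def2-TZVP, and the result estimates that step's reaction energy at ωB97M-V/def2-TZVP, with a margin of 0.5 kcal/mol (how far that span reaches from its median); the margin is on the shift between the two levels alone, not on how accurate either level is. This step by the rule: -2.7 kcal/mol plus 1.0 kcal/mol comes to -1.7 kcal/mol, against -1.4 kcal/mol at ωB97M-V/def2-TZVP, 0.3 kcal/mol away, inside the margin; if the 1.0 kcal/mol is left out, the gap comes to 1.3 kcal/mol.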